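`N#[C:3][NH:6][C:4](O)=[O:8]`

We change one thing between these two structures: the group on N6. In the hydrogen member, `N#[C:3][NH:6][C:4](O)=[O:8]`, N6 carries a hydrogen; in the methyl member, `C[N:6]([C:3]#N)[C:4](O)=[O:8]`, it carries a methyl group. Everything else on the board stays as it is.

Let us see where that group sits. N6 holds the cyano carbon C3 on one side and the carboxyl carbon C4 on the other, and C4 bears the carbonyl oxygen O8. In the step we are drawing, `N#[C:3][NH:6][C:4](O)=[O:8]>>[H]/[N:6]=[C:4](\O)[O:8][C:3]#N`, the cyano group walks from nitrogen to oxygen: N6-C3 breaks and C3-O8 forms. Alongside that, N6-C4 rises to a double bond, and C4-O8 drops to a single bond. The reacting atoms C3, N6, C4 and O8 form a ring of four atoms at the transition state. The varied group is attached directly to an atom that gives up a bond.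

What is open, then? How high is the barrier for such a shift, and what does the methyl group do to it? What happens to the bond that N6 gives up, and to the charge on N6 itself? Where does the step end in energy for each member?

Before any energy goes on the board, our convention: barriers are counted from the minimum at the reactant end of the path; unless something else is named they are given in electronic energy, in the gas phase, at ωB97M-V/def2-TZVP//B3LYP-D3(BJ)/def2-SVP. With that in place, going from the hydrogen member to the methyl member lowers the barrier in electronic energy above the minimum at the reactant end of the path at ωB97M-V/def2-TZVP//B3LYP-D3(BJ)/def2-SVP in the gas phase by 3.1 kcal/mol, from 65.9 kcal/mol to 62.8 kcal/mol.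

Now we look at the two saddle points side by side, and for that we need one further convention: charges are IAO charges and bond orders are Wiberg bond orders in the IAO basis, at B3LYP-D3(BJ)/def2-SVP. The group stands on N6. The bond to ask about next is N6-C3, and then its partner C3-O8, along with the atoms at either end of the migrating carbon. In the calculation, the two members are about the same in the share of its change in bond order that C3-O8 has made, the share of its change in bond order that N6-C3 has made, the charge on C3 and the charge on O8, all at the transition state. As for the place of the saddle point along the path, the transition state is central in both members.

That leaves the atom that carries the change. What charge does N6 hold at the saddle point of each member? Here the charge on N6 at the transition state of the methyl member, -0.23 e, is more positive than that at the transition state of the hydrogen member, -0.39 e.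

And where does the step end? The products are `[H]/[N:6]=[C:4](\O)[O:8][C:3]#N` and `C/[N:6]=[C:4](\O)[O:8][C:3]#N`, again differing only at N6. Computed from minimum to minimum, the reaction energy in electronic energy between the minima at the two ends of the path at ωB97M-V/def2-TZVP//B3LYP-D3(BJ)/def2-SVP in the gas phase for the hydrogen member, 31.9 kcal/mol, and that for the methyl member, 32.6 kcal/mol, are about the same.

Finally we put up the barriers at the level of the geometries themselves. The hydrogen member has a 67.7 kcal/mol barrier in electronic energy above the minimum at the reactant end of the path at B3LYP-D3(BJ)/def2-SVP in the gas phase for the hydrogen member. The methyl member has a 64.0 kcal/mol barrier in electronic energy above the minimum at the reactant end of the path at B3LYP-D3(BJ)/def2-SVP in the gas phase for the methyl member.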